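At the reactant end of the path every bond still stands as drawn: `FC(F)[C:7]1=[CH:3][CH2:4][N:2]=[N:8][CH2:9]1>>FC(F)[C:7]([CH:3]=[CH2:4])=[CH2:9].[N:2]#[N:8]`.

The step drawn here, read from left to right, is a retro-Diels-Alder loss of dinitrogen from a 3,6-dihydropyridazine to a diene.

What is the molecule at this end? The reactant, `FC(F)[C:7]1=[CH:3][CH2:4][N:2]=[N:8][CH2:9]1`, is a single six-membered ring with two nitrogens side by side in it. Going round from C7, the ring runs through C3, C4, N2, N8 and C9 and back to C7. As drawn it has two double bonds, one between C3 and C7 and one between N2 and N8. C4 and C9 are methylene carbons. C4 links C3 to N2, and C9 links C7 to N8.

What does the ring bear at the reacting atoms? C7 carries a difluoromethyl group and no hydrogen. C3 carries one hydrogen, and C4 and C9 carry two hydrogens each. N2 and N8 carry nothing beyond their ring bonds. The difluoromethyl group therefore stands on the carbon bonded directly to C9, while C3 lies between that carbon and C4.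

Which bonds break? There are two, C4-N2 and C9-N8. Both are carbon-nitrogen single bonds, and each joins a methylene carbon of the ring to a nitrogen. With both gone the ring is open, and N2 and N8 leave as one molecule, `N#N`. No bond forms between atoms that were apart in the reactant: each remaining change is one of order, between atoms already bonded to each other.

What becomes of those bonds? N8-N2 rises to a triple bond. C4-C3 rises to a double bond, and C7-C9 rises to a double bond as well. C3-C7, the one carbon-carbon double bond of the reactant, drops to a single bond.

What is left on the carbon side? The four carbons now form an open chain, running C4, C3, C7, C9. This is the diene `[CH2:4]=[CH:3][C:7](=[CH2:9])C(F)F`, with a double bond at each end of the chain and a single bond between C3 and C7. C4 and C9 are its two methylene ends. The difluoromethyl group stays on C7, an inner carbon of the diene, and the hydrogen stays on C3, the other inner carbon.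

How far a bond has come means the share that it has made of its change in Wiberg bond order between the path's two ends; energies are electronic, at B3LYP-D3(BJ)/def2-SVP, in the gas phase, counted from the minimum at the reactant end of the path. The barrier comes to 10.0 kcal/mol, the reaction energy to -30.4 kcal/mol. The saddle point in numbers: C4-N2 1.86 Å (bond order 0.57) and C9-N8 1.82 Å (bond order 0.59). There the two breaking bonds have come 39% of their way on the mean; in its class, 274 steps computed alike, the median is 38% and eight of ten lie between 35% and 41%: this step lies inside that span. Up to a reaction energy of -31.5 kcal/mol, their median, these steps make up the more downhill half, with saddle points at a median of 38%; the other half at 39%: within a point of each other: in this class the two halves do not part; this step is of the less downhill half. Three classes, computed alike and ordered by their median reaction energies, each with that median and, behind it, the median of how far the bonds have come at its saddle points: this step's own class, 274 steps: -31.5 kcal/mol, 38%; 94 steps of the kind a six-electron ring closure of a dienylketene to a cyclohexa-2,4-dienone: -28.2 kcal/mol, 28%; 67 steps of the kind a [1,7]-sigmatropic hydrogen shift: -3.7 kcal/mol, 49%. In this step's class the bonds have come within 3 points of the class's median in eight of ten or more of the steps: so much to allow for on a next step of the class.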